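`C[C:7]1=[CH:8][CH:2]=[CH:3]C1.C[N:9]=[O:6]`

Two bonds have to be made: C7-N9 forms between the ring carbon that carries the methyl group and the nitroso nitrogen, and C3-O6 forms between the carbon at the other end of the diene and the nitroso oxygen. No bond breaks outright, and no atom leaves either molecule. The remaining work is a shift of double bonds: C7-C8 drops to a single bond, C2-C3 drops to a single bond, N9-O6 drops to a single bond, and C8-C2 rises to a double bond.

The carbon partner on the bench sheet of any chemist is a cyclopentadiene with one methyl group, `C[C:7]1=[CH:8][CH:2]=[CH:3]C1`. Its five-membered ring is made of the four diene carbons C7, C8, C2 and C3, plus one methylene carbon tied to both C3 and C7. C7 carries the methyl group and no hydrogen, while C8, C2 and C3 carry one hydrogen each. The other molecule is nitrosomethane, `C[N:9]=[O:6]`, where N9 carries a methyl group and O6 is bonded to N9 alone. At the transition state the reacting atoms C7, C8, C2, C3, O6 and N9 form a ring of six, and the approach is exo.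

The product, `C[C@:7]12C[C@H:3]([CH:2]=[CH:8]1)[O:6][N:9]2C`, is a bridged bicyclic compound with C7 and C3 as its bridgeheads. Three bridges join them: the old ring methylene as a one-carbon bridge, C8 and C2 as a two-carbon bridge with the one remaining double bond, and N9 and O6 as a nitrogen-oxygen bridge. The ring methyl group stays on bridgehead C7, right beside N9. The methyl group of the nitroso compound stays on N9, which now sits between C7 and O6. Bridgehead C3 keeps its hydrogen and is bonded to O6.

This reaction's class has a card, which rests on 54 reactions of our own computing; each is, as drawn, a hetero-Diels-Alder reaction of a diene with a heterodienophile, and has a path that joins its two ends; all of them are computed here along the path that takes the exo approach, form pairings other than those of a cyclopentadiene, a furan, butadiene or a 1-substituted open-chain diene with an aliphatic aldehyde, and have 7 to 10 non-hydrogen atoms in all. Energies are electronic energies at ωB97M-V/def2-TZVP//B3LYP-D3(BJ)/def2-SVP in the gas phase; a barrier counts from the separated molecules. The card's median barrier is 22.3 kcal/mol, and eight of ten of its barriers lie between 19.9 kcal/mol and 29.4 kcal/mol. The card's test on itself: each member is left out in turn and given the median of the others; the mean absolute error is 2.8 kcal/mol, and 52% of the estimates lie within two kcal/mol. For this reaction the estimate, the median of the other members, is 22.3 kcal/mol. Calculated, the barrier is 21.6 kcal/mol. That lies inside the span of the card's middle eight tenths. The estimate came out 0.7 kcal/mol too high, a miss smaller than the card's mean error of 2.8 kcal/mol. At the saddle point, for C7-N9 eight of ten of the card's reactions have 1.74 Å to 2.08 Å, the card estimates 1.95 Å, and the calculation gives 1.84 Å; for C3-O6 eight of ten of the card's reactions have 2.00 Å to 2.30 Å, the card estimates 2.19 Å, and the calculation gives 2.29 Å. The saddle point is central, judged by how far the bond changes have come.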